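`[CH:3]#[N+:7][S-:2].COC[C:5](c1ncco1)=[O:6]>>COC[C@:5]1(c2ncco2)[S:2][N:7]=[CH:3][O:6]1`

`FC(F)[C:3]#[N+:7][S-:2].COC[C:5](c1ncco1)=[O:6]>>COC[C@@:5]1(c2ncco2)[S:2][N:7]=[C:3](C(F)F)[O:6]1`

The two reactions shown share their class: either one, taken from left to right as drawn, is a 1,3-dipolar cycloaddition of a nitrile sulfide to a carbonyl group.

The single change between the two structures lies on C3: the hydrogen member carries a hydrogen atom there, and the difluoromethyl member carries a difluoromethyl group. On the left-hand side of each reaction stand two molecules. One is the nitrile sulfide, a chain of C3, N7 and S2 with a triple bond between C3 and N7, a positive formal charge on N7 and a negative one on S2. The other, identical in both members, is a ketone: C5 bears the carbonyl oxygen O6, a methoxymethyl group and an oxazole ring. On the right-hand side of each reaction stands one molecule, in which C3, O6, C5, S2 and N7 make up a five-membered ring with no formal charges. Two bonds are new there: C3-O6 and S2-C5. The bond O6-C5 is drawn double on the left and single on the right, and C3-N7 is drawn triple on the left and double on the right; neither pair of atoms comes apart. The varied group stands directly on C3, an atom whose bonds change, on both sides: on the left on the end of the chain, on the right on the ring carbon between O6 and N7. In the difluoromethyl member the two fluorine atoms stand on the group's own carbon, one atom removed from C3.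

Reactants and products keep their gas-phase structures, and the solvent model is applied to these in a single-point calculation; a reaction energy is, for both members, the difference between the separate, relaxed molecules of the two sides, left-hand side subtracted from right-hand side; the reaction energies compared are electronic ones, from the single level B3LYP-D3(BJ)/def2-SVP; which member has the lower, that is the more negative, reaction energy is said only for differences above 1.0 kcal/mol.

In the gas phase, -33.0 kcal/mol is computed as the reaction energy of the hydrogen member, -36.0 kcal/mol as that of the difluoromethyl member; the difference comes to 3.0 kcal/mol, and the lower value belongs to the difluoromethyl member.

The reaction energies in a conductor-like polarizable continuum model of acetonitrile are -28.2 kcal/mol (the hydrogen member) and -32.2 kcal/mol (the difluoromethyl member); the difference comes to 4.0 kcal/mol, and the lower value belongs to the difluoromethyl member.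

On paper, the difluoromethyl member's reaction forwards and the hydrogen member's backwards add up to an exchange, whose energy is the difluoromethyl member's reaction energy less the hydrogen member's.

Between the gas phase and the conductor-like model of acetonitrile the shifts in reaction energy are +4.8 kcal/mol for the hydrogen member, +3.8 kcal/mol for the difluoromethyl member; with its sign, the difference is -3.0 kcal/mol before and -4.0 kcal/mol after the change, 1.0 kcal/mol apart.

In this class, where 38 pairs of 36 reactions are counted, the median sizes are 4.8 kcal/mol for the shift of a reaction energy and 1.6 kcal/mol for the change of a difference; in eight pairs out of ten the change stays at 2.8 kcal/mol or less; a lower member can be named in the gas phase in 31 pairs: in the conductor-like model of acetonitrile the same member is lower in 29, the other in 1, and the call is too close in 1; this pair is one of the pairs counted for the class.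

Looking ahead to the next pair of this class, estimate the difference in the conductor-like model of acetonitrile by the one in the gas phase; eight times out of ten the two lie within 2.8 kcal/mol; in 29 of the 31 ranked pairs the lower member stays the same; one reaction energy alone shifts by 4.8 kcal/mol in the median, at least double the 1.6 kcal/mol of a difference; agreement between the two settings is counted; the accuracy of the continuum model is a separate matter.

This pair's own difference changes by 1.0 kcal/mol between the two settings, within the rule's 2.8 kcal/mol; and the difluoromethyl member keeps the lower reaction energy from the gas phase to the conductor-like model of acetonitrile.

How often such an estimate holds was counted on some computed cases of the class; for further cases it may hold less often.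

B3LYP-D3(BJ)/def2-SVP puts the gas-phase reaction energies too high: on the same geometries ωB97M-V/def2-TZVP gives -40.3 kcal/mol for the hydrogen member and -45.2 kcal/mol for the difluoromethyl member.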